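`C[C:10](C(F)(F)F)=[CH2:8].Fc1c(F)c(F)c([C:6](=[O:5])[O:9][OH:3])c(F)c1F`

What stays the same? The oxygen source, `Fc1c(F)c(F)c([C:6](=[O:5])[O:9][OH:3])c(F)c1F`, is identical in both reactions, and so is the methylene end of the alkene, C8. I write out one reaction in full: `C[C:10](C(F)(F)F)=[CH2:8].Fc1c(F)c(F)c([C:6](=[O:5])[O:9][OH:3])c(F)c1F>>C[C@@:10]1(C(F)(F)F)[CH2:8][O:3]1.Fc1c(F)c(F)c([C:6]([OH:5])=[O:9])c(F)c1F`. I read the changes off it. C8-O3 forms and C10-O3 forms, C8-C10 drops to a single bond, and O3 ends up bridging the two alkene carbons. The product `C[C@@:10]1(C(F)(F)F)[CH2:8][O:3]1` holds a three-membered ring. O3-O9 breaks and O3-H3 breaks. H3-O5 forms. C6-O5 drops to a single bond and O9-C6 rises to a double bond, leaving the acid `O=C(O)c1c(F)c(F)c(F)c(F)c1F`.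

Now the one change. The trifluoromethyl alkene `[CH2:8]=[C:10](C)C(F)(F)F` becomes the methyl alkene `[CH2:8]=[C:10](C)C`. The varied group sits directly on C10, an atom that gains a bond. It touches neither C8 nor the oxygen source. I have three questions. How high is each barrier? How far has each bond come at the transition state? What charge sits on the two alkene carbons?

I take the barrier question now. Unless the sentence names something else, read every energy as electronic energy at ωB97M-V/def2-TZVP on geometries from B3LYP-D3(BJ)/def2-SVP in the gas phase and every barrier as measured from the separated molecules. The calculation finds that from the trifluoromethyl member to the methyl member the barrier in electronic energy above the separated molecules at ωB97M-V/def2-TZVP//B3LYP-D3(BJ)/def2-SVP in the gas phase goes down by 6.4 kcal/mol, from 23.7 kcal/mol to 17.3 kcal/mol. A second pair of barriers comes from the geometry calculations themselves: the barrier in electronic energy above the separated molecules at B3LYP-D3(BJ)/def2-SVP in the gas phase for the trifluoromethyl member, 12.8 kcal/mol, is higher than that for the methyl member, 7.3 kcal/mol.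

On to the transition states. By bond order is meant the Wiberg bond order in the IAO basis, by charge the IAO charge, at B3LYP-D3(BJ)/def2-SVP. In the calculation, the transition state is early in both members.

I start with C10-O3, the new bond at the carbon that carries the varied group. C10-O3 is further along than O3-H3 at the transition state of the trifluoromethyl member, and at the transition state of the methyl member, C10-O3 is further along than O3-H3.

Next comes C8-O3, the new bond at the methylene end. At the transition state of the trifluoromethyl member, C8-O3 is further along than O3-H3, and C8-O3 is further along than O3-H3 at the transition state of the methyl member.

Then I move to the peroxide link, O3-O9. O3-O9 is further along than O3-H3 at the transition state of the trifluoromethyl member, and at the transition state of the methyl member, O3-H3 is less advanced than O3-O9.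

That leaves the hydrogen, H3, on its way from O3 to O5. At the transition state of the trifluoromethyl member, H3-O5 and O3-H3 are about equally far along. At the transition state of the trifluoromethyl member, H3-O5 is less advanced than O3-O9, and O3-O9 is further along than H3-O5 at the transition state of the methyl member.

I step back from the single bonds. Over the whole set, the two members are about the same in the mean share of their change in bond order that the several forming and breaking bonds have made, the charge on O3, the charge on H3, the charge on O9, the charge on O5 and the synchronicity, all at the transition state.

Where does each step end? In the computed energies, the reaction energy in electronic energy between the separate, relaxed molecules of the two sides at ωB97M-V/def2-TZVP//B3LYP-D3(BJ)/def2-SVP in the gas phase for the trifluoromethyl member, -51.2 kcal/mol, is higher than that for the methyl member, -52.5 kcal/mol.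

Now the charges, beginning at the carbon with the varied group. The charge on C10 at the transition state of the trifluoromethyl member, 0.07 e, is more negative than that at the transition state of the methyl member, 0.14 e. I cross to the methylene end. The charge on C8 at the transition state of the trifluoromethyl member, -0.17 e, is more positive than that at the transition state of the methyl member, -0.22 e.

Does the charge on C8 go along with the barrier here?

In this pair the lower barrier in electronic energy above the separated molecules at ωB97M-V/def2-TZVP//B3LYP-D3(BJ)/def2-SVP in the gas phase goes with the more negative charge on C8 at the transition state.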